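Look at what the forecaster had in front of it: the structures, the bonds that change and the question. What did it lack? Every number of the calculation. You get the same view now: `C1N(C(=O)N2CC(O[C@@H](c3ccc(Cl)cc3)c3cccn[c:4]3[Cl:8])C2)CCC(C)C1.C[S-:5]>>c1c([c:4]([S:5]C)ncc1)[C@H](c1ccc(cc1)Cl)OC1CN(C1)C(=O)N1CCC(CC1)C.[Cl-:8]`. In kind, the step is an attack by an anionic nucleophile at a halogen-bearing aromatic carbon. In the substrate, C4 is the ring carbon that carries Cl8, and it stands next to the ring nitrogen. S5 is the sulfur of the methanethiolate, which carries the negative charge. C4-S5 forms, C4-Cl8 breaks, and chloride leaves as the other product.

So how high should the barrier be? The forecaster reasoned that the ring nitrogen beside C4 could take up much of the negative charge. It judged that help to be limited, with no nitro or cyano group on the ring. The forecaster thought that gas-phase anions would react easily, but it mistakenly argued that thiolates were weak carbon nucleophiles, when they are in fact good nucleophiles toward carbon. It expected the anion to be held firmly against the substrate before attack, and that hold should be partly lost once sulfur moved onto C4. The forecaster inferred a figure for the barrier from these points.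

And the lengths? The forecaster reasoned that the step would release energy without excess, and that the transition state should sit close to the middle. It pictured C4-Cl8 stretched beyond its reactant length, and it expected C4-S5 to be longer than in the product.

Now for the calculation. OrbMol v2 (a neural network potential) yielded the geometries and energies. Gas-phase electronic energy is meant, measured from the two partners' complex.

What is the barrier, then? The computation yields an 8.9 kcal/mol barrier. The blind guess of 19.0 kcal/mol for the barrier lay 10.1 kcal/mol too high. For the whole step you get a -32.7 kcal/mol reaction energy from the first minimum to the last, the products lying together as one complex. One arrangement and conformer of the partners was followed, and a lower one may exist.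

What do charge and bonds look like at the saddle point? The charges and the Wiberg bond orders were taken from GFN2-xTB. The methanethiolate has given up electron density at the saddle point, and the substrate has taken up electron density at the transition state. The two changing bonds carry a C4-S5 bond order of 0.45 at the transition state and a C4-Cl8 bond order of 0.86.

Put the lengths beside those figures. On the sulfur side you have C4-S5 at 1.77 Å at the product end of the path and C4-S5 at 2.29 Å in the transition structure. The forecast of 2.15 Å for C4-S5 turned out 0.14 Å too short. On the chlorine side you have C4-Cl8 of length 1.75 Å at the reactant end and C4-Cl8 at 1.83 Å at the saddle. The forecast of 2.05 Å for C4-Cl8 lay 0.22 Å too long. The potential imitates ωB97M-V with def2-TZVPD. The energy of the saddle point was lowered by three tenths of a kcal/mol, to agree with DFT on like steps.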